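The forecaster thought of a ring closure when it saw `C/[N:1]=[CH:2]/C.C/[N:6]=[CH:5]/O>>C[N:6]1[CH:5](O)[N:1](C)[CH:2]1C`. Partner A is `C/[N:6]=[CH:5]/O`, which bears C5 and N6, and partner B is `C/[CH:2]=[N:1]/C`, which bears N1 and C2. On the drawing, C5 carries a hydroxyl group and is double-bonded to N6, which carries a methyl group. In the other molecule, C2 carries a methyl group and is double-bonded to N1, which also carries a methyl group. The product is a four-membered ring of N1, C2, N6 and C5. To get there, C5-N1 forms, N6-C2 forms, and both C5-N6 and C2-N1 drop to a single bond. The hydroxyl group stays on C5, and every methyl group stays on the atom where it is drawn.

The forecaster reasoned that two double bonds could not close evenly across a square array. It expected a lopsided transition state with one new bond largely formed and the other still long. The forecaster reasoned that the hydroxyl group would make C5 the most electrophilic carbon present, which is probably mistaken, since that group is a pi donor and should leave C5 less electrophilic than C2. It expected the lone pair on N1 to reach for C5, and it expected N6-C2 to be still far from formed at the transition state. So C5-N1 should look like a normal long forming bond there, and N6-C2 should be a good deal longer. The forecaster concluded that the transition state would be central, with one bond advanced and the other barely begun. The forecaster argued that giving up two pi bonds for two sigma bonds in a small ring would be costly. It expected no help for the separated charges from the surroundings, and it thought the hydroxyl and methyl groups would help only slightly. The forecaster judged that these costs would fix the barrier above the complex of the two partners.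

Now to the calculation, starting with the geometry, which is what a chemist wants to see before anything else. The path runs in one stage. The saddle point has a single imaginary frequency of 1038i cm-1, and of the stretching of the two forming bonds in the imaginary mode, C5-N1 makes up 50%. For a yardstick, the calculation gives a C5-N1 distance of 1.46 Å at the product end of the path and an N6-C2 distance of 1.47 Å. The optimised structure has a C5-N1 distance of 1.99 Å at the transition state. The forecast of 1.75 Å for C5-N1 was 0.24 Å too short. The other new bond comes next, and here the structure shows an N6-C2 distance of 1.97 Å. The forecast of 2.35 Å for N6-C2 was 0.38 Å too long.

A chemist also wants to know how much bonding is really there. Bond orders are Wiberg bond orders in the IAO basis and charges are IAO charges, at B3LYP-D3(BJ)/def2-SVP. Across the forming pair the structure has C5-N1 with a bond order of 0.38 at the transition state and N6-C2 with a bond order of 0.40. The two old double bonds show C5-N6 with a bond order of 1.23 and C2-N1 with a bond order of 1.33. C5-N1 has covered 39% of the way to its product bond order, and N6-C2 has covered 41% of the way to its product bond order. The two forming bonds have made 40% of their change in bond order on average. The blind forecast that the transition state would be central does not hold: this is an early transition state.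

That leaves the cost of the step. What follows is electronic energy at ωB97M-V/def2-TZVP on geometries from B3LYP-D3(BJ)/def2-SVP in the gas phase wherever nothing else is named, with each barrier counted from the complex of the two partners. On the orbital side, the gap from the HOMO of partner A to the LUMO of partner B at B3LYP-D3(BJ)/def2-SVP, 7.3 eV, and the gap from the HOMO of partner B to the LUMO of partner A at B3LYP-D3(BJ)/def2-SVP, 7.3 eV, are about the same. The price of bending the two partners and bringing them into contact comes as one account: the 17.8 kcal/mol of electronic energy to distort partner A, the 12.0 kcal/mol of electronic energy to distort partner B and the electronic interaction energy of 26.3 kcal/mol between them add up to the barrier of 56.1 kcal/mol in electronic energy above the separated molecules at B3LYP-D3(BJ)/def2-SVP in the gas phase. The step as a whole comes to a reaction energy of -3.4 kcal/mol in electronic energy between the minima at the two ends of the path at ωB97M-V/def2-TZVP//B3LYP-D3(BJ)/def2-SVP in the gas phase. The climb itself comes out as a 62.4 kcal/mol barrier in electronic energy above the complex of the two partners at ωB97M-V/def2-TZVP//B3LYP-D3(BJ)/def2-SVP in the gas phase. The blind forecast of 38.0 kcal/mol for the barrier in electronic energy above the complex of the two partners at ωB97M-V/def2-TZVP//B3LYP-D3(BJ)/def2-SVP in the gas phase was 24.4 kcal/mol too low.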